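Notes to self on a dihydrogen loss, forecast first, calculation second. The forecaster could see the structures, the bonds that change, the level, the medium and what was asked. It could see no number from the calculation, so everything it said about the barrier and the geometry had to come from the drawing.

The step as drawn: `C[C:9]1=[C:10](OC(F)(F)F)[CH2:5][CH:6]=[CH:7][CH2:1]1>>C[c:9]1[c:10](OC(F)(F)F)[cH:5][cH:6][cH:7][cH:1]1.[H][H]`. The step drawn here, read from left to right, is a loss of dihydrogen from a cyclohexa-1,4-diene to an arene.

Reading the left side: C5 and C1 are the two saturated ring carbons, and they stand opposite each other across the ring. C9=C10 is one double bond and C6=C7 is the other, so each saturated carbon is flanked by both of them. The methyl group stands on C9 and the trifluoromethoxy group on C10, so neither group sits on a carbon that loses hydrogen. H5 leaves C5, H1 leaves C1, and these two atoms end up bonded to each other as the new molecule.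

Now the forecaster's line of thought. The forecaster reasoned that the two hydrogens would be delivered face to face, with the new bond forming as both old ones break. The forecaster expected the barrier to be set by stretching two carbon-hydrogen bonds at once in a tight geometry, and mistook them for strong ones, though they are doubly allylic and weaker than ordinary carbon-hydrogen bonds. The forecaster thought the methyl and trifluoromethoxy groups would largely cancel, so that neither should move the barrier much. The barrier was thus expected to stay close to that of the unsubstituted parent ring, and the forecaster guessed a figure on that ground. The forecaster pictured both carbon-hydrogen bonds stretched well beyond their normal length. The hydrogen-hydrogen distance should have shrunk to that of a clearly forming bond, while staying longer than in free dihydrogen. The forecaster concluded that the transition state would be central, neither early nor late, with the ring partway to planarity.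

On to the calculation, geometry before energy. The transition state has a single imaginary frequency of 1466i cm-1. Of the stretching of the three forming and breaking bonds in the imaginary mode, H5-H1 makes up 48%. Of the two carbon-hydrogen bonds, of the stretching of the three forming and breaking bonds in the imaginary mode, H5-C5 makes up 25%, and of the stretching of the three forming and breaking bonds in the imaginary mode, C1-H1 makes up 26%.

Start with the bonds that break. The reactant end of the path has H5-C5 at 1.11 Å at the reactant end of the path and C1-H1 at 1.11 Å. The optimised structure has H5-C5 at 1.50 Å at the transition state, and the forecast of 1.48 Å for H5-C5 was 0.02 Å too short, which counts as a hit. Its partner on the opposite side of the ring comes in at C1-H1 at 1.50 Å.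

Next, the bond that forms. Here the computed geometry has H5-H1 at 1.03 Å. The forecast of 1.02 Å for H5-H1 was 0.01 Å too short, which counts as a hit. The path ends with H5-H1 at 0.76 Å at the product end of the path.

Now the electronic side of the same structure. Bond orders are Wiberg bond orders in the IAO basis and charges are IAO charges, at B3LYP-D3(BJ)/def2-SVP. The three reacting bonds carry a bond order of 0.43 for H5-H1 at the transition state, a bond order of 0.46 for H5-C5 and a bond order of 0.46 for C1-H1. The two drawn double bonds of the ring stand at a bond order of 1.62 for C10-C9 and a bond order of 1.70 for C7-C6. Beside C5 come a bond order of 1.17 for C5-C10 and a bond order of 1.19 for C5-C6. Beside C1 come a bond order of 1.16 for C9-C1 and a bond order of 1.20 for C1-C7.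

The two departing hydrogens are worth a look too. The reactant end of the path has 0.14 e on H5 at the reactant end of the path and 0.13 e on H1. The transition state has 0.03 e on H5 at the transition state and 0.03 e on H1.

How far along is each reacting bond? H5-H1 has made 42% of its change in bond order. H5-C5 has made 50% of its change in bond order, and C1-H1 has made 50% of its change in bond order. On average the three forming and breaking bonds stand at 48% of their change in bond order. The blind forecast that the transition state would be central holds: this is a central transition state. H5-C5 and C1-H1 are about equally far along at the transition state. Along the path the bonds change in one stage, and along the path H5-C5 and C1-H1 change together.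

Energies come last, and the convention needs fixing before any of them. The level is PBE0-D3(BJ)/def2-TZVP//B3LYP-D3(BJ)/def2-SVP in the gas phase and the energies are given in free energy (harmonic, 1 M), unless something else is named; a barrier is counted from the minimum at the reactant end of the path. For the step as a whole, the calculation gives a -7.5 kcal/mol reaction energy in free energy (harmonic, 1 M) between the minima at the two ends of the path at PBE0-D3(BJ)/def2-TZVP//B3LYP-D3(BJ)/def2-SVP in the gas phase. That leaves the climb itself. In the calculation, with the saddle point and the minima on both sides kept as optimised at B3LYP-D3(BJ)/def2-SVP, the barrier in free energy (harmonic, 1 M) above the minimum at the reactant end of the path in the gas phase comes to 44.0 kcal/mol at B3LYP-D3(BJ)/def2-SVP, 48.9 kcal/mol at B3LYP/6-31G(d), 50.0 kcal/mol at M06-2X/6-31G(d), 48.5 kcal/mol at M06-2X/def2-TZVP and 43.6 kcal/mol at PBE0-D3(BJ)/def2-TZVP. The blind forecast of 44.0 kcal/mol for the barrier in free energy (harmonic, 1 M) above the minimum at the reactant end of the path at PBE0-D3(BJ)/def2-TZVP//B3LYP-D3(BJ)/def2-SVP in the gas phase was 0.4 kcal/mol too high, which counts as a hit.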